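How high is the climb from the ring on the left of our board to the open chain on the right? Here is the step as drawn: `CC(=O)[C@H:7]1[CH:4]=[C:8](C(F)(F)F)[O:3]1>>CC(=O)/[CH:7]=[CH:4]/[C:8](C(F)(F)F)=[O:3]`. The step drawn here, read from left to right, is a four-electron ring opening of a 2H-oxete.

Let us read the left side slowly. The reactant holds a four-membered ring of one oxygen and three carbons. O3 stands between C7 and C8, and C4 closes the ring on the other side. C7 carries the acetyl group and a hydrogen, C8 carries the trifluoromethyl group, and C4 carries a hydrogen. Now the right side. C8 is a ketone carbon that still bears the trifluoromethyl group, and the acetyl group still sits on C7.

Laying the two drawings side by side, we mark the changes. O3-C7 breaks. O3-C8 rises to a double bond. C4-C7 rises to a double bond. C8-C4 drops to a single bond.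

That leaves us with questions for the calculation. How long is O3-C7 at the saddle point? How far have the neighbouring bonds moved by then? Does any intermediate lie on the way? Does O3 take up charge as it leaves C7?

The bond orders are of Wiberg's kind, in the IAO basis and the charges are IAO charges, at B3LYP-D3(BJ)/def2-SVP. We begin with the breaking bond: the path starts with O3-C7 measuring 1.47 Å at the reactant end of the path, and the saddle point has O3-C7 measuring 1.98 Å at the transition state. The same structure carries an O3-C7 bond order of 0.52, and O3-C7 has covered 46% of the way to its product bond order. Around the ring we write down an O3-C8 bond order of 1.36, a C4-C7 bond order of 1.25 and a C8-C4 bond order of 1.49. Its shape is s-cis, with the oxygen of the non-reacting carbonyl group on C7 on the same side of its bond to C7 as the forming double bond C4-C7.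

Where on the path does this structure lie? The transition state is central. And the intermediate we asked about? The path runs in one stage.

Now the charge. On the board we put O3 with a charge of -0.37 e at the reactant end of the path and C7 with a charge of 0.07 e. Beside them, at the saddle point, we put O3 with a charge of -0.41 e at the transition state and C7 with a charge of 0.06 e.

We can return to the question we opened with. Unless something else is named, an energy here is an enthalpy at ωB97M-V/def2-TZVP on geometries from B3LYP-D3(BJ)/def2-SVP in the gas phase, and a barrier is counted from the reactant at its lowest located minimum. The calculation gives a barrier of 27.5 kcal/mol at ωB97M-V/def2-TZVP//B3LYP-D3(BJ)/def2-SVP in the gas phase, in enthalpy, above the reactant at its lowest located minimum for this opening. Where does the step end? In the calculation it closes with a -24.0 kcal/mol reaction energy at ωB97M-V/def2-TZVP//B3LYP-D3(BJ)/def2-SVP in the gas phase, in enthalpy, between the reactant and the product, each at its lowest located minimum.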